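A: The forecaster thought of a formyl shift on seeing `N=[C:5]=[C:2](N)[CH:9](O)[CH:1]=O` beside `[H]/N=[C:5]([CH:1]=O)\[C:2](N)=[CH:9]/O`. In the drawn structures C1 is the aldehyde carbon, attached to C9, which bears the hydroxyl group. C5 is the middle carbon of the cumulated unit that ends in nitrogen, and C2 carries the amino group.

B: So C9-C1 breaks and C5-C1 forms, with C2 between the two ends. What did the forecaster make of the saddle point?

A: The forecaster pictured C1 bridging over C2, partly bound to both C9 and C5. It reasoned that C5 would be electrophilic and eager for a new sigma bond. The amino group was expected to push electron density into the cumulated system and to steady the bridge. The hydroxyl group should, in the forecaster's view, ease the departure by turning C9 into an enol carbon.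

B: And the position along the path?

A: The forecaster judged that the migrating group would have to cross a real bridging geometry, so it expected a central transition state. Both partial bonds were expected to be stretched to almost equal lengths, the old one slightly the shorter of the two.

B: How high did it think the climb would be?

A: The forecaster argued that an uncatalysed acyl shift should be costly, since the migrating carbon would be bound to two centres at once and the cumulene would have to bend. It reasoned that the electrophilic carbon and the donor groups would bring the cost below that of a plain hydrocarbon shift.

B: Then to the optimised saddle point. What is its shape?

A: The reacting atoms C1, C9, C2 and C5 form a ring of four atoms, and the path runs in one stage. For the new bond the structure has C5-C1 measuring 1.80 Å at the transition state, against C5-C1 measuring 1.51 Å at the product end of the path.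

B: How does that compare?

A: The blind forecast of 2.05 Å for C5-C1 at the transition state is 0.25 Å longer than the calculated value.

B: And the old bond?

A: It starts with C9-C1 measuring 1.54 Å at the reactant end of the path, and the saddle point shows C9-C1 measuring 1.77 Å at the transition state. On this distance, the forecast of 2.00 Å for C9-C1 is 0.23 Å longer than the calculated value.

B: Lengths are one yardstick. What do the bond orders say?

A: A convention to begin with: the charges are IAO charges and the bond orders are of Wiberg's kind, in the IAO basis, at B3LYP-D3(BJ)/def2-SVP. The saddle point has C5-C1 with a bond order of 0.57 at the transition state and C9-C1 with a bond order of 0.61.

B: How far along is each?

A: C5-C1 has covered 58% of the way to its product bond order, while C9-C1 has covered 36% of the way to its product bond order. In the mean, on average the two forming and breaking bonds stand at 47% of their change in bond order.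

B: Which places the saddle point where?

A: As to its position, the blind forecast that the transition state would be central holds: this is a central transition state.

B: Now the energies. Under which convention?

A: Throughout, the level is ωB97M-V/def2-TZVP//B3LYP-D3(BJ)/def2-SVP in the gas phase and the energies are given in electronic energy, unless something else is named; a barrier is counted from the minimum at the reactant end of the path. The step ends with a -12.9 kcal/mol reaction energy in electronic energy between the minima at the two ends of the path at ωB97M-V/def2-TZVP//B3LYP-D3(BJ)/def2-SVP in the gas phase.

B: Do the functionals differ on the climb?

A: The geometry level itself yields a 48.1 kcal/mol barrier in electronic energy above the minimum at the reactant end of the path at B3LYP-D3(BJ)/def2-SVP in the gas phase. A second functional returns a 49.3 kcal/mol barrier in electronic energy above the minimum at the reactant end of the path at M06-2X/def2-TZVP//B3LYP-D3(BJ)/def2-SVP in the gas phase. The reference calculation finds a 49.2 kcal/mol barrier in electronic energy above the minimum at the reactant end of the path at ωB97M-V/def2-TZVP//B3LYP-D3(BJ)/def2-SVP in the gas phase.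

B: And against that value?

A: The blind forecast of 31.0 kcal/mol for the barrier in electronic energy above the minimum at the reactant end of the path at ωB97M-V/def2-TZVP//B3LYP-D3(BJ)/def2-SVP in the gas phase lies 18.2 kcal/mol under the calculated value.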